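`C=C(C)[C:2](=C)[N:8](O)[C-:7]=[NH2+]`

Three atoms make up the ring in which the bonds change at the saddle point: C2, N8 and C7. In the reactant `C=C(C)[C:2](=C)[N:8](O)[C-:7]=[NH2+]` the nitrogen N8 carries a hydroxyl group, the carbon C2 of the branched diene unit, and C7, which is drawn with a negative formal charge beside a positively charged terminal nitrogen. In the product `C=C(C)[C:2](=C)/[C:7](N)=[N:8]/O` the diene carbon C2 is attached to C7, and N8, still bearing its hydroxyl group, is joined to C7 by a double bond, while the terminal nitrogen is drawn as a neutral amino group. Two bonds change: C7-C2 forms and C2-N8 breaks. The carbon group moves from N8 to the neighbouring atom C7, and the bond between C7 and N8 stays in place as the third side of the ring.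

The saddle point and the minima on both sides of it were optimised at B3LYP-D3(BJ)/def2-SVP in the gas phase; the two other levels are single points on those geometries. How high is the climb to this three-membered arrangement? By how much does the number move when the level changes? As to the convention, barriers are counted from the minimum at the reactant end of the path; unless something else is named they are given in electronic energy, in the gas phase, at B3LYP-D3(BJ)/def2-SVP.

The shifts come before the barriers themselves. For one of the two single-point levels, set against B3LYP-D3(BJ)/def2-SVP, M06-2X/def2-TZVP//B3LYP-D3(BJ)/def2-SVP moves the barrier, counted from the minimum at the reactant end of the path, by 0.4 kcal/mol, which counts as about the same, both in electronic energy in the gas phase. For the other, set against B3LYP-D3(BJ)/def2-SVP, ωB97M-V/def2-TZVP//B3LYP-D3(BJ)/def2-SVP moves the barrier, counted from the minimum at the reactant end of the path, by 0.2 kcal/mol, which counts as about the same, both in electronic energy in the gas phase.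

The barriers stand in the same order of levels: on the geometries optimised at B3LYP-D3(BJ)/def2-SVP, the saddle point's and those of the minima on both sides, the barrier in electronic energy above the minimum at the reactant end of the path in the gas phase comes to 40.6 kcal/mol at B3LYP-D3(BJ)/def2-SVP, 40.2 kcal/mol at M06-2X/def2-TZVP and 40.9 kcal/mol at ωB97M-V/def2-TZVP.

What separates the two minima in energy? At the geometry's own level the calculation gives a reaction energy in electronic energy between the minima at the two ends of the path at B3LYP-D3(BJ)/def2-SVP in the gas phase that comes to -35.8 kcal/mol. The next level yields a reaction energy in electronic energy between the minima at the two ends of the path at M06-2X/def2-TZVP//B3LYP-D3(BJ)/def2-SVP in the gas phase that comes to -36.9 kcal/mol. The third level gives a reaction energy in electronic energy between the minima at the two ends of the path at ωB97M-V/def2-TZVP//B3LYP-D3(BJ)/def2-SVP in the gas phase that comes to -36.3 kcal/mol.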